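A: In `CC[C:5]1=[C:1](C(F)(F)F)[O:2][C:7](=[O:3])[C:9]1=[O:8]>>CC[C:5]([C:1](C(F)(F)F)=[O:2])=[C:9]=[O:8].[C-:7]#[O+:3]`, two bonds have to be broken, O2-C7 and C7-C9, and none has to be made between atoms that start apart.

B: Where do those two bonds sit in the starting material?

A: Both end at C7, in the ring of `CC[C:5]1=[C:1](C(F)(F)F)[O:2][C:7](=[O:3])[C:9]1=[O:8]`. Going round it, C5 carries the ethyl group and shares the ring double bond with C1, which carries the trifluoromethyl group. O2 links C1 to C7, C7 holds O3 as a carbonyl oxygen, C9 holds O8 as a second one, and C9 closes the ring on C5. That makes a five-membered ring of four carbons and one oxygen.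

B: So C7 departs with O3 still attached?

A: Yes. C7 parts from both ring neighbours and keeps O3. That unit is carbon monoxide, `[C-:7]#[O+:3]`, and C7-O3 ends as its triple bond.

B: Which atoms keep every neighbour they had?

A: C5 and C1 do. O2 keeps C1 as its one neighbour, and O2-C1 rises to a double bond, a ketone carbonyl next to the trifluoromethyl group. C9 keeps C5 and O8, and C9-C5 rises to a double bond. C5-C1, the ring double bond, drops to a single bond.

B: And C9-O8?

A: It is drawn double on both sides. C9 is the middle carbon of the ketene `CC[C:5](=[C:9]=[O:8])[C:1](=[O:2])C(F)(F)F`, between C5 and O8. The atoms O2, C1, C5, C9 and O8 form one open chain there, and C5 still bears the ethyl group.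

B: One molecule, then, gives two. How high is the saddle point between `CCC1=C(C(F)(F)F)OC(=O)C1=O` and that pair?

A: Energies are electronic, at B3LYP-D3(BJ)/def2-SVP; the barrier is counted from the minimum at the reactant end of the path; each number in a solvent rests on single points at the gas-phase geometries and is set against the gas phase; 0.5 kcal/mol or less counts as about the same. The calculation finds for this step a barrier of 28.4 kcal/mol in the gas phase.

B: With the conductor-like model, acetonitrile raises the barrier by 2.3 kcal/mol; toluene raises it by 1.3 kcal/mol.

A: With SMD, acetonitrile raises the barrier by 3.6 kcal/mol; toluene raises it by 2.2 kcal/mol.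

B: Between the conductor-like model and SMD the barrier differs most for acetonitrile: by 1.3 kcal/mol, SMD's being the higher.

A: By charge is meant the IAO charge.

B: The labelled atoms are the ring atoms C5, C1, O2, C7 and C9 and the carbonyl oxygens O3 and O8, and the bonds that change at them are O2-C7, C7-C9, O2-C1, C7-O3, C9-C5, C5-C1 and C9-O8.

A: Signs aside, the labelled atoms bear about as much charge at the transition state as at the reactant end of the path. In every 100 steps computed alike whose labelled atoms bear about as much charge, signs aside, at the transition state, acetonitrile in the conductor-like model lowers the barrier in 51, raises it in 16 and leaves it about the same in 33: this step belongs to the 16 with the higher barrier; in SMD acetonitrile raises this step's barrier.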